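The bonds to be made and broken carry their atom labels in the step as drawn: `COC[C@H]1C[C@H:7]2[CH:9]=[CH:1][C@@H:6]1[C:4](=O)[O:2]2>>O=[C:4]=[O:2].COC[C@H]1C[CH:7]=[CH:9][CH:1]=[CH:6]1`. As drawn, from left to right, this step is a retro-Diels-Alder loss of carbon dioxide from the bicyclic adduct of a 2-pyrone and an alkene.

The left side holds one molecule, `COC[C@H]1C[C@H:7]2[CH:9]=[CH:1][C@@H:6]1[C:4](=O)[O:2]2`, a bridged lactone with C6 and C7 as its two bridgehead carbons. Three bridges of two atoms each join these carbons: the alkene carbons C9 and C1, the lactone link of C4 and O2, and a pair of saturated ring carbons. The right side holds two molecules: carbon dioxide, `O=C=O`, and the six-membered ring `COC[C@@H]1C=CC=CC1`, a cyclohexadiene.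

Two bonds break, C6-C4 and C7-O2. C6-C4 ties the carbonyl carbon to the carbon ring, and C7-O2 ties the lactone oxygen to it. The new bonds on the product side are double bonds between atoms that are joined on the left as well. C6-C1 rises to a double bond, C9-C7 rises to a double bond, and O2-C4 rises to a double bond, which gives C4 its pair of double bonds to oxygen. C1-C9 drops to a single bond. C6 and C7 each carry one hydrogen. The ring carbon next to C6 bears the methoxymethyl group, and the ring carbon next to C7 is a methylene.

Everything here is at B3LYP-D3(BJ)/def2-SVP in the gas phase, the geometries and harmonic frequencies too; the two reaction energies told here are taken between the separate, relaxed molecules of the two sides, as the product side's energy less the reactant side's; the class is one in which one molecule becomes two. In electronic energy the reaction energy is -3.6 kcal/mol, with zero-point energy -7.3 kcal/mol: this step's correction comes to -3.7 kcal/mol. The correction is a change in zero-point energy, the energy that every vibration keeps even at absolute zero: where one molecule splits, some of its vibrations turn into translation and rotation of the two parts, which takes from the product side's zero-point energy. For the 8,144 computed steps of whatever class in which one molecule becomes two, the largest with 24 non-hydrogen atoms, the corrections centre on a median of -3.8 kcal/mol, with four in five between -5.0 kcal/mol and -2.4 kcal/mol; for any such step of a class not counted here: take 3.8 kcal/mol off its electronic reaction energy; margin 1.4 kcal/mol. For the 384 steps counted in this class alone the correction has a median of -3.6 kcal/mol and spans -3.8 kcal/mol to -3.1 kcal/mol in four cases of five; this step's own correction lies inside that range. To estimate the reaction energy with zero-point energy of a further step of this class, take 3.6 kcal/mol off its electronic reaction energy and allow 0.5 kcal/mol, as far as that range reaches from the median; the two margins come from how far the corrections scatter; the error of the level itself is in neither. This step by the coarser rule: -7.4 kcal/mol, against -7.3 kcal/mol from the calculation, a gap of 0.1 kcal/mol, inside that rule's margin of 1.4 kcal/mol. The class's rule, worked likewise: -3.6 kcal/mol less 3.6 kcal/mol gives -7.2 kcal/mol, 0.1 kcal/mol from the computed -7.3 kcal/mol, inside the class's margin of 0.5 kcal/mol; here the two rules come equally near.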